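`N#CC[N:7]=[N+:3]=[N-:4].CS(=O)(=O)/[CH:9]=[CH:2]/C`

Look with me at the ring in which everything happens. It has five members: N7, N3 and N4 from one molecule, C9 and C2 from the other. The nitrogen chain belongs to `N#CC[N:7]=[N+:3]=[N-:4]`, where N7 carries the cyanomethyl group and N4 is the free end with the formal negative charge. The two carbons belong to `CS(=O)(=O)/[CH:9]=[CH:2]/C`, where C9 bears the methylsulfonyl group and C2 bears a methyl group. The product is `CS(=O)(=O)[C@H:9]1[N:4]=[N:3][N:7](CC#N)[C@@H:2]1C`.

What has to happen in the drawing? N7-C2 forms and N4-C9 forms, and these two new bonds close the ring. C2-C9 drops to a single bond. N7-N3 drops to a single bond as well. N3 keeps a double bond to N4 in the product, and the formal charges of the nitrogen chain are gone.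

So you have questions to carry along the path. Where does the transition state lie between the two ends? How long are the two new bonds there, and how high is the energy? Does the path pause anywhere on the way?

You need two conventions for what comes next. For the bonds, bond orders are Wiberg bond orders in the IAO basis. For the heights, energies are given in electronic energy at B3LYP-D3(BJ)/def2-SVP in the gas phase, unless something else is named, and a barrier is counted from the complex of the two partners.

Does the ring close in several acts? Along the whole route, the path has a single stage.

Now go to the top of the profile and look at the two gaps, nitrogen to carbon, on either side of the ring. Here, 44% into the stretch of the path in which the bonds change, the electronic energy at B3LYP-D3(BJ)/def2-SVP in the gas phase stands at 21.2 kcal/mol above the complex of the two partners; N7-C2 is 2.08 Å long (bond order 0.37), N4-C9 is 2.21 Å long (0.34). Is this point the saddle itself? Yes: the transition state comes at 44% of the stretch of the path in which the bonds change. And how is that position to be called? In the calculation, judged by how far the bond changes have come, the transition state is early.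

How high is the climb, then? The geometry's own method yields a 21.2 kcal/mol barrier in electronic energy above the complex of the two partners at B3LYP-D3(BJ)/def2-SVP in the gas phase. Single-point energies on the same geometries yield a 24.5 kcal/mol barrier in electronic energy above the complex of the two partners at ωB97M-V/def2-TZVP//B3LYP-D3(BJ)/def2-SVP in the gas phase.

What about each new bond taken alone, somewhere past the saddle? You can mark a place on the path for each. On the methyl-bearing side of the ring, N7-C2 is half changed at 52% of the stretch of the path in which the bonds change. On the side that bears the methylsulfonyl group, N4-C9 is half changed at 56% of that stretch.

Now walk on to the product end. Look once more at the same two distances and at the energy, now that the ring of the product is taking its drawn form. Close to the end of the route, 98% into the stretch of the path in which the bonds change, the electronic energy at B3LYP-D3(BJ)/def2-SVP in the gas phase stands at 10.9 kcal/mol below the complex of the two partners; N7-C2 is 1.55 Å long (bond order 0.91), N4-C9 is 1.59 Å long (0.93).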